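The bonds to make and break can be read straight off the drawn reaction, `[H]/N=[C:4](/C)[C:2](C)(C)/[N:6]=[CH:7]/C>>[H]/N=[C:4](C)\[N+:6](=[CH:7]/C)[C-:2](C)C`: C4-N6 forms and C2-C4 breaks. In the reactant, C2 is a carbon with two methyl groups, and it holds both C4 and N6, so those two atoms start out one atom apart. C4 brings along its own methyl group and its doubly bonded nitrogen with the hydrogen on it. C2 keeps its two methyl groups, and N6 stays attached to C2 and to C7. In the drawn product, N6 carries a formal positive charge and C2 a formal negative charge, so a neutral molecule has become one with opposite charges on neighbouring atoms.

The structures come from an optimisation at B3LYP-D3(BJ)/def2-SVP, and at the saddle point found there, C2, C4 and N6 form a ring of three atoms. C7 stands outside that ring. A chemist weighing up this step has three plain things to ask. How high is the pass that C4 must cross on its way from C2 to N6? Where does the product sit relative to the reactant? And how far do those two numbers differ when the level of theory changes while the structures stay put?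

For the energies here, barriers are counted from the minimum at the reactant end of the path; unless something else is named they are given in electronic energy, in the gas phase, at B3LYP-D3(BJ)/def2-SVP. In the calculation, carrying C4 from C2 to N6 takes a 58.8 kcal/mol barrier in electronic energy above the minimum at the reactant end of the path at B3LYP-D3(BJ)/def2-SVP in the gas phase. The calculation assigns the whole step a 33.8 kcal/mol reaction energy in electronic energy between the minima at the two ends of the path at B3LYP-D3(BJ)/def2-SVP in the gas phase.

The saddle point and both minima now go unchanged to two other levels, as single points. The first single point gives a 63.8 kcal/mol barrier in electronic energy above the minimum at the reactant end of the path at M06-2X/def2-TZVP//B3LYP-D3(BJ)/def2-SVP in the gas phase. For the whole step it returns a 39.6 kcal/mol reaction energy in electronic energy between the minima at the two ends of the path at M06-2X/def2-TZVP//B3LYP-D3(BJ)/def2-SVP in the gas phase. Set against B3LYP-D3(BJ)/def2-SVP, M06-2X/def2-TZVP//B3LYP-D3(BJ)/def2-SVP raises the barrier, counted from the minimum at the reactant end of the path, by 5.1 kcal/mol, both in electronic energy in the gas phase.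

On the same structures, the second single point arrives at a 67.3 kcal/mol barrier in electronic energy above the minimum at the reactant end of the path at ωB97M-V/def2-TZVP//B3LYP-D3(BJ)/def2-SVP in the gas phase. For the whole step it returns a 42.6 kcal/mol reaction energy in electronic energy between the minima at the two ends of the path at ωB97M-V/def2-TZVP//B3LYP-D3(BJ)/def2-SVP in the gas phase. Set against B3LYP-D3(BJ)/def2-SVP, ωB97M-V/def2-TZVP//B3LYP-D3(BJ)/def2-SVP raises the barrier, counted from the minimum at the reactant end of the path, by 8.5 kcal/mol, both in electronic energy in the gas phase.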